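The bonds that have to be made and broken can be read from the reaction as drawn, `C[C@:9]1(F)[CH:8]=[CH:1][O:6]1>>C/[C:9](F)=[CH:8]\[CH:1]=[O:6]`. One bond breaks, O6-C9, and no bond forms between atoms that start out unconnected. The other three changes are changes of order. O6-C1 rises to a double bond. C8-C9 rises to a double bond. C1-C8 drops to a single bond.

The reactant, `C[C@:9]1(F)[CH:8]=[CH:1][O:6]1`, is a four-membered ring of C9, C8, C1 and O6. O6 links C1 to C9, while C1 and C8 each carry one hydrogen and share the ring's double bond. C9 is the saturated corner of the ring: besides its two ring bonds it carries a methyl group and a fluorine atom. It is the one stereocentre of the reactant as drawn. The product, `C/[C:9](F)=[CH:8]\[CH:1]=[O:6]`, is an open chain of the same atoms, an unsaturated aldehyde in which O6 is the carbonyl oxygen and C1 the carbonyl carbon, bearing one hydrogen. C9 is now a doubly bonded carbon that keeps its methyl group and its fluorine atom, and C8 keeps its one hydrogen. The stereocentre is gone, and a defined double-bond geometry stands in its place: as drawn, the methyl group lies on the same side of C8-C9 as C1, and the fluorine atom on the opposite side. The step is an isomerisation: nothing joins and nothing leaves, and neither structure as drawn bears a formal charge. As electron bookkeeping on the drawings, the pair of O6-C9 ends up between O6 and C1, and the pair that C1-C8 gives up ends up between C8 and C9.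

How high is the barrier to this ring opening? No structure was relaxed in a solvent: each number there rests on single points at the gas-phase geometries and is set against the gas phase; energies are electronic, at B3LYP-D3(BJ)/def2-SVP, the barrier counted from the minimum at the reactant end of the path; 0.5 kcal/mol or less counts as about the same. The calculation gives this ring opening a barrier of 19.7 kcal/mol in the gas phase. For acetonitrile, the conductor-like model lowers the barrier by 0.6 kcal/mol; SMD lowers it by 0.2 kcal/mol: the second counts as about the same as in the gas phase. For toluene, the conductor-like model lowers the barrier by 0.3 kcal/mol; SMD lowers it by 0.1 kcal/mol: both count as about the same as in the gas phase. Acetonitrile and toluene leave the barrier about where the other does, 0.3 kcal/mol apart, both in the conductor-like model. Charges are IAO charges. The labelled atoms are C1, C8, C9 and O6, the atoms of the ring in the reactant as drawn; at them O6-C9 breaks, O6-C1 and C8-C9 rise to double bonds, and C1-C8 drops to a single bond. At the transition state the labelled atoms bear 0.20 e more charge, signs aside, than at the reactant end of the path. In every 100 steps computed alike whose labelled atoms bear over 0.10 e more charge, signs aside, at the transition state, acetonitrile in the conductor-like model lowers the barrier in 64, raises it in 15 and leaves it about the same in 21: this step belongs to the 64 with the lower barrier; in SMD acetonitrile leaves this step's barrier about the same.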